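`COC(=O)c1ccc([C:6]2=[CH:2][CH2:5]C[CH2:3]2)cc1`

An aryl group sits on C6 of a cyclopentene ring, and a methyl ester group stands para to that link on the benzene ring, in the reaction `COC(=O)c1ccc([C:6]2=[CH:2][CH2:5]C[CH2:3]2)cc1>>COC(=O)c1ccc([C:6]2=[CH:3]C[CH:5]=[CH:2]2)cc1.[H][H]`. The step drawn here, read from left to right, is a loss of dihydrogen from a five-membered ring (a 1,4-elimination across the ring).

The reactant is a methyl benzoate with a cyclopentenyl substituent para to the ester group. Its ring has five carbon atoms: C6, C2, C5, C3 and one methylene carbon that carries no label. C6 bears the aryl group and no hydrogen, and it is doubly bonded to C2, which bears one hydrogen. C5 is bonded to C2 and C3 is bonded to C6; each of these two is a methylene carbon, with H5 among the two hydrogens on C5 and H3 among the two hydrogens on C3. The unlabelled methylene group links C5 to C3, so the two carbons that give up hydrogen are separated by that single ring atom, and neither bears any substituent beyond its hydrogens. The ester group is attached to none of the named atoms; it is joined to the five-carbon ring through the benzene ring alone.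

Two bonds break, H5-C5 and C3-H3, and one forms, H5-H3, between the two departing hydrogens. The other hydrogen on each of C5 and C3 stays on its carbon. Inside the ring, C5-C2 rises to a double bond, C6-C3 rises to a double bond, and C2-C6 drops to a single bond. The products are dihydrogen and a cyclopentadiene ring, `COC(=O)c1ccc([C:6]2=[CH:3]C[CH:5]=[CH:2]2)cc1`, in which C3 and C5 now bear one hydrogen each and the unlabelled methylene group is the one saturated ring carbon.

Gas phase, electronic energies, barriers from the reactant at its lowest located minimum; the geometries come from B3LYP-D3(BJ)/def2-SVP. 63.2 kcal/mol at B3LYP/def2-SVP, 61.1 kcal/mol at B3LYP-D3(BJ)/def2-SVP: this step's barrier moves by -2.1 kcal/mol between the two. Among the 149 steps of its class computed alike the median move is -1.5 kcal/mol; between -2.1 kcal/mol and -0.9 kcal/mol lie eight of ten: this step lies at the lower edge of that span. In eight of ten or more of these steps the class's median, added to the barrier at B3LYP/def2-SVP, gave the barrier at B3LYP-D3(BJ)/def2-SVP to within 0.6 kcal/mol: on a next step of the class computed alike allow for that much. Held against this step: the sum, 61.7 kcal/mol, lies 0.6 kcal/mol from the barrier at B3LYP-D3(BJ)/def2-SVP, 61.1 kcal/mol: inside the allowance.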